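The isopropyl member: `CC(C)[C:4]#[CH:6].Cl[B:2](Cl)[Cl:9]>>CC(C)/[C:4](=[CH:6]/[B:2](Cl)Cl)[Cl:9]`

The methyl member: `C[C:4]#[CH:6].Cl[B:2](Cl)[Cl:9]>>C/[C:4](=[CH:6]/[B:2](Cl)Cl)[Cl:9]`

Taken from left to right as drawn, each of the two reactions is a haloboration of an alkyne, boron and the halogen adding to one side over four centres.

One change between the two structures: the group on C4 is isopropyl in the isopropyl member and methyl in the methyl member. Left-hand side of each: a terminal alkyne, C4 triple-bonded to C6, plus boron trichloride, with B2 holding three chlorines, Cl9 among them. Right-hand side of each: one molecule, an alkene, with C6 carrying B2 and its two remaining chlorines, and C4 carrying Cl9. New on the right: C6-B2 and C4-Cl9. Gone from the left: B2-Cl9. C6-C4 is triple on the left and double on the right. Note for later: on both sides the changed group is attached directly to C4, an atom whose bonds change. C6, the other alkyne carbon, is its neighbour.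

The four numbers rest on the structures optimised at B3LYP-D3(BJ)/def2-SVP, on which the harmonic frequencies are computed at the same level; lower means more negative or less positive, and a lower member is named only where the two differ by more than 1.0 kcal/mol; the level B3LYP-D3(BJ)/def2-SVP and the gas phase are common to the four reaction energies; one definition serves both members: right-hand side less left-hand side, taken between the separate, relaxed molecules of the two sides; the conditions behind a free energy are an ideal gas at 1 atm for each molecule, and 298.15 K; where two molecules become one, the free motion of two is traded for vibration in one, and the entropy so lost puts the reaction energy in free energy above the electronic one.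

The reaction energies in electronic energy are -24.3 kcal/mol (the isopropyl member) and -22.7 kcal/mol (the methyl member): a difference of 1.6 kcal/mol, and the isopropyl member lies lower.

Taken in free energy, the reaction energy is -10.6 kcal/mol in the isopropyl member's case and -9.9 kcal/mol in the methyl member's; with a difference of 0.7 kcal/mol no lower member is named.

Run the methyl member's reaction forwards and the isopropyl member's backwards, on paper: the energy of that exchange is the methyl member's reaction energy less the isopropyl member's.

The step from electronic energy to free energy changes the reaction energy of the isopropyl member by +13.7 kcal/mol and that of the methyl member by +12.8 kcal/mol; the difference between the two changes by 0.9 kcal/mol, from +1.6 kcal/mol to +0.7 kcal/mol.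

For this class the count runs over 52 pairs, which draw on 61 reactions: a reaction energy shifts by 14.0 kcal/mol in the median, a difference by 0.4 kcal/mol (sizes only); eight in ten differences change by 0.8 kcal/mol at most; a lower member can be named in electronic energy in 28 pairs: in free energy the same member is lower in 25, the other in none, and the call is too close in 3; this pair was itself counted for the class.

On a further pair from this class, take the difference as it stands in electronic energy and use that value in free energy: eight pairs out of ten stay within 0.8 kcal/mol; of the 28 ranked pairs the ranking survives in 25; for a single reaction energy the median shift is 14.0 kcal/mol: at least twice a difference's 0.4 kcal/mol; the 0.8 kcal/mol reflects how the differences scatter, not how accurate the harmonic treatment is.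

Held against that rule, this pair's difference changes by 0.9 kcal/mol, outside the rule's 0.8 kcal/mol; the ranking that can be given in electronic energy, with the isopropyl member lower, is too close to call in free energy.

How often such an estimate holds was counted on some computed cases of the class; for further cases it may hold less often.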